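`[CH2:6]=[N+:7]=[N-:5].CC(C)N(C)[C:2]#[N:1]>>CC(C)N(C)[C:2]1=[N:1][N:5]=[N:7][CH2:6]1`

`C[CH:6]=[N+:7]=[N-:5].CC(C)N(C)[C:2]#[N:1]>>CC(C)N(C)[C:2]1=[N:1][N:5]=[N:7][C@@H:6]1C`

Each of the two reactions drawn here, read from left to right, is a 1,3-dipolar cycloaddition of a diazo compound to a cyano group.

In both reactions the partner of the diazo compound is one and the same molecule: a cyano group, C2 triple-bonded to N1, carried on an amine nitrogen that also bears a methyl group and an isopropyl group. The diazo unit is likewise common to both, a chain of C6, N7 and N5 with a formal positive charge on N7 and a formal negative charge on N5. In the hydrogen member and the methyl member alike, two bonds form, C6-C2 and N5-N1. No bond breaks as drawn; C6-N7 drops to a single bond and C2-N1 drops to a double bond. The one change lies on C6, an atom at which a new bond forms: this carbon carries two hydrogens in the hydrogen member, and one hydrogen and a methyl group in the methyl member. Each product is a neutral five-membered ring running through C2, N1, N5, N7 and C6, with double bonds at C2-N1 and N7-N5 and the amine nitrogen still on C2. C6 is a ring methylene in the product of the hydrogen member and a stereocentre, drawn as one configuration, in the product of the methyl member.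

The numbers compared are electronic energies in the gas phase; no structure is optimised anew for either level: the geometries are those of B3LYP-D3(BJ)/def2-SVP; both members' barriers are counted from the separated molecules; no lower barrier is named where the two lie within 1.0 kcal/mol.

The hydrogen member comes to a barrier of 24.0 kcal/mol at M06-2X/def2-TZVP, the methyl member to one of 22.0 kcal/mol; the methyl member's is the lower by 2.0 kcal/mol.

For the hydrogen member the barrier at ωB97M-V/def2-TZVP is 22.1 kcal/mol, for the methyl member it is 19.7 kcal/mol; the gap is 2.4 kcal/mol, and the lower barrier is the methyl member's.

From M06-2X/def2-TZVP to ωB97M-V/def2-TZVP the hydrogen member's barrier moves by -1.9 kcal/mol and the methyl member's by -2.3 kcal/mol; with its sign, as the methyl member's barrier less the hydrogen member's, the gap reads -2.0 kcal/mol and then -2.4 kcal/mol: a move of 0.4 kcal/mol.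

For the 47 pairs counted in this class, which 39 reactions make up, the same change of level moves a barrier by 1.3 kcal/mol in the median and a pair's gap by 0.4 kcal/mol, sizes without sign; eight of ten gaps move by 1.2 kcal/mol or less; among the 37 pairs with a called gap at M06-2X/def2-TZVP the order is the same at ωB97M-V/def2-TZVP for 35, the other way round for none and too close to call for 2; this pair is one of those counted.

For a further pair of this class, the gap at ωB97M-V/def2-TZVP is usually found within 1.2 kcal/mol of the gap at M06-2X/def2-TZVP; the barriers themselves move at least twice as far: 1.3 kcal/mol in the median against 0.4 kcal/mol; none of these numbers says how accurate either level is.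

This pair's gap moves by 0.4 kcal/mol, within the 1.2 kcal/mol that eight of ten keep; the methyl member has the lower barrier at M06-2X/def2-TZVP and at ωB97M-V/def2-TZVP alike: the order holds.

How often such an estimate holds was counted on some computed cases of the class; for further cases it may hold less often.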